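On seeing `C(O)[C@H]1[C@H](O)[C@@H]([C@H](O)[C@@H](O1)O[C@@H]1[C@@H](O[C@H](OC[CH:6]=[CH2:2])[C@@H](NC(C)=O)C1)CO)O.C1CCC(CC1)[C:3]#[N+:4][O-:5]>>CC(N[C@@H]1[C@@H](OC[C@@H:6]2[O:5][N:4]=[C:3]([CH2:2]2)C2CCCCC2)O[C@H]([C@@H](O[C@@H]2O[C@H]([C@H](O)[C@@H]([C@@H]2O)O)CO)C1)CO)=O` the forecaster thought that both new bonds would form in a single step with no intermediate. As drawn, the step is a cycloaddition of a nitrile oxide to a terminal alkene. The nitrile oxide carries a cyclohexyl group on C3, and the alkene ends in the methylene carbon C2. C6 is joined through a methylene group and an oxygen to a sugar ring that bears an amide group and a second sugar ring. In the product C2 is bonded to C3 and C6 to O5. The forecaster had the drawings, the changing bonds, the method and the questions, and no number.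

The forecaster judged the alkene unactivated, with only an oxymethylene substituent whose oxygen would withdraw electrons slightly. The forecaster expected no strong polar assistance. The forecaster reasoned that the nitrile oxide would have to bend substantially at C3 and N4 before bonding paid off. The forecaster thought the disaccharide too remote to have much direct electronic effect. The cyclohexyl group on C3 was thought to donate slightly and to raise the barrier a little. The forecaster reasoned that favourable contacts between the nitrile oxide oxygen and the sugar hydroxyl and amide groups might be lost as the partners reacted. The forecaster expected that loss to add to the barrier. The forecaster expected a final barrier somewhat above one measured from separated partners. The forecaster reasoned that a large release of energy would make the transition state fairly early, with long forming bonds. The forecaster expected C2-C3 to be the shorter forming bond because C2 was an unhindered terminal carbon with a large orbital coefficient. The forecaster expected C6-O5 to be the longer one because it involved the more substituted alkene carbon.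

Both energies and geometries stem from OrbMol v2, which is a neural network potential. The potential approximates ωB97M-V with def2-TZVPD. Energies and geometries both include a correction from a small network taught on related steps at the potential's target DFT level. Barriers count from the complex of both partners, in gas-phase electronic energy. For the step as a whole the calculation arrives at a reaction energy that comes to -42.0 kcal/mol between the two end minima. The step carries a barrier of 19.2 kcal/mol. The blind forecast of 15.0 kcal/mol for the barrier was 4.2 kcal/mol too low. Just one starting conformer and arrangement of the partners was followed.

The geometry comes next. The charges and the Wiberg bond orders are those of GFN2-xTB. The optimised saddle point has a C2-C3 distance of 2.13 Å. The forecast of 2.23 Å for C2-C3 came out 0.10 Å too long. Beside it stand C2-C3 measuring 1.50 Å at the path's end and C2-C3 with a bond order of 0.28 in the transition state. Within the alkene and the nitrile oxide the calculation finds C2-C6 with a bond order of 1.68, C3-N4 with a bond order of 2.10 and N4-O5 with a bond order of 1.35. The other forming bond shows C6-O5 with a bond order of 0.19 and C6-O5 measuring 1.44 Å at the product end. The remaining figure is C6-O5 measuring 2.29 Å at the saddle point. The guess of 2.42 Å for C6-O5 came out 0.13 Å too long.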